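A: Here is the step as drawn: `C[C:8](=[CH2:7])[CH2:9][S@:6](C)=[N:3]C(=O)c1ccc(F)cc1>>C[C:8]([CH2:7][N:3](C(=O)c1ccc(F)cc1)[S:6]C)=[CH2:9]`. On the left, S6 carries a methyl group, the doubly bonded N3 and the methylene carbon C9. N3 bears a fluorobenzoyl group. Next to C9 stands C8, with a methyl group of its own and a double bond to the methylene end C7.

B: And on the right?

A: N3 holds C7, the fluorobenzoyl group and S6, and S6 keeps its methyl group. Reading across, C7-N3 forms and C9-S6 breaks. C8-C9 rises to a double bond, and C7-C8 and N3-S6 each drop to a single bond.

A: As drawn, from left to right, this step is a [2,3] rearrangement of an allyl sulfilimine to an N-allyl sulfenamide.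

B: Where was the geometry found?

A: The saddle point and the minima on both sides were optimised at B3LYP-D3(BJ)/def2-SVP in the gas phase. Every other level is a single point on those geometries.

B: Two questions are open, then. How high does the saddle point lie above the reactant, and how far does that number differ from level to level?

A: What follows is electronic energy at B3LYP-D3(BJ)/def2-SVP in the gas phase, with each barrier counted from the reactant at its lowest located minimum, wherever nothing else is named. Take the shifts one level at a time.

B: What happens on the same basis set with the plain functional?

A: In electronic energy in the gas phase, the change from B3LYP-D3(BJ)/def2-SVP to B3LYP/def2-SVP//B3LYP-D3(BJ)/def2-SVP raises the barrier, counted from the reactant at its lowest located minimum, by 3.9 kcal/mol.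

B: And with the geometry's own functional on the other basis set?

A: In electronic energy in the gas phase, the change from B3LYP-D3(BJ)/def2-SVP to B3LYP-D3(BJ)/def2-TZVP//B3LYP-D3(BJ)/def2-SVP raises the barrier, counted from the reactant at its lowest located minimum, by 4.6 kcal/mol.

B: What about the other functional on that basis set?

A: In electronic energy in the gas phase, the change from B3LYP-D3(BJ)/def2-SVP to PBE0-D3(BJ)/def2-TZVP//B3LYP-D3(BJ)/def2-SVP raises the barrier, counted from the reactant at its lowest located minimum, by 9.1 kcal/mol.

B: Those are differences. What are the barriers themselves, in that order?

A: With the saddle point and the minima on both sides kept as optimised at B3LYP-D3(BJ)/def2-SVP, the barrier in electronic energy above the reactant at its lowest located minimum in the gas phase comes to 13.5 kcal/mol at B3LYP-D3(BJ)/def2-SVP, 17.4 kcal/mol at B3LYP/def2-SVP, 18.1 kcal/mol at B3LYP-D3(BJ)/def2-TZVP and 22.6 kcal/mol at PBE0-D3(BJ)/def2-TZVP.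

B: Now the reaction energies, level by level, in the same order.

A: The level of the optimisation gives a -22.2 kcal/mol reaction energy at B3LYP-D3(BJ)/def2-SVP in the gas phase, in electronic energy, between the reactant and the product, each at its lowest located minimum. Next stands a -20.4 kcal/mol reaction energy at B3LYP/def2-SVP//B3LYP-D3(BJ)/def2-SVP in the gas phase, in electronic energy, between the reactant and the product, each at its lowest located minimum. Then comes a -13.5 kcal/mol reaction energy at B3LYP-D3(BJ)/def2-TZVP//B3LYP-D3(BJ)/def2-SVP in the gas phase, in electronic energy, between the reactant and the product, each at its lowest located minimum. The fourth level brings a -12.6 kcal/mol reaction energy at PBE0-D3(BJ)/def2-TZVP//B3LYP-D3(BJ)/def2-SVP in the gas phase, in electronic energy, between the reactant and the product, each at its lowest located minimum.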